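In `c1ccc([C:4]([CH:3]=[C:10]=[O:6])=[O:8])cc1.C1CC1[CH:7]=[O:9]>>c1ccc([C:4]2=[CH:3][C:10](=[O:6])[O:9][C@H:7](C3CC3)[O:8]2)cc1`, the bonds that have to be made are O8-C7 and C10-O9. As drawn, from left to right, this step is a [4+2] cycloaddition of an alpha-oxoketene with a carbonyl compound to a 1,3-dioxin-4-one. The ketene partner, `[O:6]=[C:10]=[CH:3][C:4](=[O:8])c1ccccc1`, carries a benzoyl group on its ketene unit. C4 is a carbonyl carbon bearing the phenyl ring, the oxygen O8 and the carbon C3. C3 bears one hydrogen and is doubly bonded to C10, and C10 is doubly bonded to O6. The four atoms O8, C4, C3 and C10 thus form an open chain with a double bond at each end and a single bond, C4-C3, in the middle. The aldehyde, `[O:9]=[CH:7]C1CC1`, contributes two atoms, C7 and O9, joined by a double bond. C7 bears one hydrogen and a cyclopropyl ring. The oxygen end of the chain, O8, binds the aldehyde carbon C7, and the carbon end of the chain, C10, binds the aldehyde oxygen O9. No bond breaks outright, and the remaining drawn changes are changes of bond order. O8-C4 drops to a single bond, C4-C3 rises to a double bond, C3-C10 drops to a single bond, and C7-O9 drops to a single bond. O6 stays on C10 as a drawn carbonyl oxygen. New in `[O:6]=[C:10]1[CH:3]=[C:4](c2ccccc2)[O:8][C@@H:7](C2CC2)[O:9]1` is a six-membered ring made up of C4, C3, C10, O9, C7 and O8. C7 now bears the two ring oxygens O8 and O9, its hydrogen and the cyclopropyl ring, and it is a stereocentre, drawn in one configuration. Barriers from the complex of the two partners, in electronic energy, in the gas phase, on geometries optimised at B3LYP-D3(BJ)/def2-SVP. At B3LYP-D3(BJ)/def2-SVP the saddle point lies 2.0 kcal/mol below the separated molecules and above the complex to which they first bind, 8.0 kcal/mol below them: the barriers here count from that complex. The depth of the complex is no sharp number here: in a double-zeta basis close partners borrow each other's basis functions, and that lowers both the complex and the transition state by a few kcal/mol against the separated molecules. At B3LYP-D3(BJ)/def2-SVP this step's barrier is 6.0 kcal/mol, at B3LYP-D3(BJ)/def2-TZVP 8.2 kcal/mol: a move by +2.2 kcal/mol. Over 248 steps of the class, computed alike, that change has a median of +1.7 kcal/mol; its middle eight tenths run from +0.8 kcal/mol to +2.4 kcal/mol: this step lies inside that span. What to allow for on a next step of this class computed alike: 0.9 kcal/mol around the barrier at B3LYP-D3(BJ)/def2-SVP with the class's median added, as in eight of ten or more of these steps. On this step itself 6.0 kcal/mol with the median added gives 7.7 kcal/mol, 0.5 kcal/mol from the 8.2 kcal/mol at B3LYP-D3(BJ)/def2-TZVP: within that allowance; taken as it is, the barrier at B3LYP-D3(BJ)/def2-SVP misses that at B3LYP-D3(BJ)/def2-TZVP by 2.2 kcal/mol; this step is one of the 248 steps counted.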